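`C=C/C=C/[c:7]1o[cH:4][cH:9][cH:1]1.COC(=O)C[CH:6]=[O:8]`

The bonds to be made are C4-C6 and C7-O8, and the reaction as drawn is `C=C/C=C/[c:7]1o[cH:4][cH:9][cH:1]1.COC(=O)C[CH:6]=[O:8]>>C=C/C=C/[C@:7]12O[C@H:4]([CH:9]=[CH:1]1)[C@H:6](CC(=O)OC)[O:8]2`. Nothing else is made, and no bond is cut outright. C6-O8 drops to a single bond, C4-C9 and C1-C7 drop to single bonds, and C9-C1 rises to a double bond. As drawn, from left to right, this step is a hetero-Diels-Alder reaction of a diene with a heterodienophile.

In the furan ring, C7 and C4 are the two carbons bonded to the ring oxygen, with C1 and C9 between them, and C7 also carries the butadienyl chain. The ring carbons C7, C1, C9 and C4 thus serve as the diene, with C7 and C4 as its ends. In the aldehyde, C6 is the carbonyl carbon and O8 its oxygen, and a methylene group joins C6 to the ester group. In the product, C7 and C4 are linked three ways: through the ring oxygen, through C1 and C9, and through O8 and C6. At the saddle point the reacting atoms form a ring of six atoms, and the shape is endo. That saddle point and the minima on both sides were optimised at B3LYP-D3(BJ)/def2-SVP, and each other level below is a single point on those geometries. How high is the barrier at the level of the geometry, and what do the other levels give for the same saddle point? What reaction energy goes with each level?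

For all that comes next, unless something else is named, barriers are counted from the separated molecules and given in electronic energy, in the gas phase, at B3LYP-D3(BJ)/def2-SVP. The saddle point stands at a 21.4 kcal/mol barrier above the separated molecules, in electronic energy at B3LYP-D3(BJ)/def2-SVP in the gas phase. The second level keeps the basis set and takes another functional. On the same geometries the calculation gives an 18.0 kcal/mol barrier above the separated molecules, in electronic energy at PBE0-D3(BJ)/def2-SVP//B3LYP-D3(BJ)/def2-SVP in the gas phase. The third level takes another functional and another basis set, and there the saddle point stands at a 23.2 kcal/mol barrier above the separated molecules, in electronic energy at ωB97X-D/6-311+G(d,p)//B3LYP-D3(BJ)/def2-SVP in the gas phase.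

Now the reaction energies. The minima of the two sides give a reaction energy of 9.6 kcal/mol between the separate, relaxed molecules of the two sides, in electronic energy at B3LYP-D3(BJ)/def2-SVP in the gas phase. The second level yields a reaction energy of 2.0 kcal/mol between the separate, relaxed molecules of the two sides, in electronic energy at PBE0-D3(BJ)/def2-SVP//B3LYP-D3(BJ)/def2-SVP in the gas phase. The third level yields a reaction energy of 6.3 kcal/mol between the separate, relaxed molecules of the two sides, in electronic energy at ωB97X-D/6-311+G(d,p)//B3LYP-D3(BJ)/def2-SVP in the gas phase.

How far does each barrier lie from the one at the level of the geometry? For the second level, set against B3LYP-D3(BJ)/def2-SVP, PBE0-D3(BJ)/def2-SVP//B3LYP-D3(BJ)/def2-SVP lowers the barrier, counted from the separated molecules, by 3.4 kcal/mol; both barriers are in electronic energy in the gas phase. For the third level, set against B3LYP-D3(BJ)/def2-SVP, ωB97X-D/6-311+G(d,p)//B3LYP-D3(BJ)/def2-SVP raises the barrier, counted from the separated molecules, by 1.8 kcal/mol; both barriers are in electronic energy in the gas phase.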